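`CC(=O)c1ccc([C:5](=O)[O:6]/[CH:8]=[CH:1]\[C:3](C)=[O:4])cc1>>CC(=O)c1ccc([C:5](=O)[O:4]/[C:3](C)=[CH:1]\[CH:8]=[O:6])cc1`

`CCC[C:5](=O)[O:6]/[CH:8]=[CH:1]\[C:3](C)=[O:4]>>CCC[C:5](=O)[O:4]/[C:3](C)=[CH:1]\[CH:8]=[O:6]`

The two reactions shown share their class: either one, taken from left to right as drawn, is a 1,5-shift of an acyl group between the two oxygens of an enol ester of a 1,3-dicarbonyl compound.

A single change of attachment separates the two sides of each reaction: the acyl carbon C5 is bonded to O6 on the left-hand side and to O4 on the right-hand side. On the left-hand side of the 4-acetylphenyl member and of the propyl member stands an ester whose oxygen O6 is bonded to the alkene carbon C8; the other alkene carbon, C1, is bonded to C3, a ketone carbon with O4 as its carbonyl oxygen and a methyl group. On the right-hand side stands an ester of O4, bonded to the alkene carbon C3, and C8 with O6 is now an aldehyde group on C1. In both members O4-C5 forms and O6-C5 breaks. C3-C1 rises to a double bond and C8-O6 rises to a double bond; O4-C3 drops to a single bond and C1-C8 drops to a single bond. The one group that differs is the group on C5: a benzene ring with an acetyl group para to C5 in the 4-acetylphenyl member, an unbranched chain of three carbons in the propyl member. On both sides of each reaction this group stands directly on C5, an atom whose bonds change. The acetyl group of the ring stands further off, across the ring from C5.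

Lower means more negative or less positive, and a lower member is named only where the two differ by more than 1.0 kcal/mol; what is compared throughout is the electronic reaction energy at B3LYP-D3(BJ)/def2-SVP; structures are not part of the comparison: reactants and products are the gas-phase ones in both media; for both members the reaction energy is taken between the reactant and the product, each at its lowest located minimum, right-hand side less left-hand side.

The 4-acetylphenyl member has a reaction energy of 3.5 kcal/mol in the gas phase, the propyl member one of 1.6 kcal/mol; the difference comes to 1.9 kcal/mol, and the lower value belongs to the propyl member.

For the reaction energy in a conductor-like polarizable continuum model of toluene the calculation returns 3.9 kcal/mol for the 4-acetylphenyl member and 2.0 kcal/mol for the propyl member; the propyl member's reaction energy is the lower of the two, by 1.9 kcal/mol.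

Subtracting the 4-acetylphenyl member's reaction energy from the propyl member's gives the energy of a formal exchange: the propyl member's reaction forwards, the 4-acetylphenyl member's backwards.

Putting the conductor-like model of toluene in place of the gas phase shifts the 4-acetylphenyl member's reaction energy by +0.4 kcal/mol and the propyl member's by +0.4 kcal/mol; the difference is -1.9 kcal/mol both times: unchanged to the tenth.

The count for this class covers 292 pairs built from 222 reactions: signs aside, the median is 0.1 kcal/mol for a reaction energy's shift and 0.2 kcal/mol for a difference's change, and 0.4 kcal/mol bounds the change in eight pairs out of ten; a lower member is named in the gas phase in 76 pairs; in the conductor-like model of toluene that member stays lower in 63, gives way in none, and the call is too close in 13; this pair was itself counted.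

On a further pair from this class, take the difference in the conductor-like model of toluene to be its value in the gas phase: within 0.4 kcal/mol of that value eight times out of ten; of the 76 ranked pairs the ranking survives in 63; here the difference is no steadier than a single reaction energy, whose median shift is 0.1 kcal/mol against 0.2 kcal/mol; what is measured is the change of medium, not the error of the continuum model.

The rule holds exactly here: the difference is the same to the tenth at both settings; in the gas phase as in the conductor-like model of toluene, the lower reaction energy belongs to the propyl member.

How often such an estimate holds was counted on some computed cases of the class; for further cases it may hold less often.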